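What sits on the reacting atoms can be read from the drawing: `COC(=O)[C:4]1=[C:10](C(=O)C(F)(F)F)[N:9](C)[C:3](=[O:2])[C:7]1=[O:6]>>COC(=O)[C:4](/[C:10](C(=O)C(F)(F)F)=[N:9]/C)=[C:7]=[O:6].[C-:3]#[O+:2]`. The ring as drawn has five atoms. C4 carries an ester group, C10 a trifluoroacetyl group and N9 a methyl group, while C3 and C7 are carbonyl carbons bonded to each other, with O2 on C3 and O6 on C7. What has to happen to the bonds? N9-C3 and C3-C7 break, so C3 leaves the ring with O2. C7-C4 rises to a double bond, C4-C10 drops to a single bond and N9-C10 rises to a double bond. As drawn, from left to right, this step is a loss of carbon monoxide from a pyrrole-2,3-dione to an imidoylketene.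

What would one expect of the climb, before any calculation? The forecaster reasoned that the nitrogen lone pair should weaken N9-C3 along the path. The ester and trifluoroacetyl groups were expected to stabilise the transition state. The forecaster judged that two sigma bonds breaking in one motion should still set the price. And the end point? The forecaster argued that the new carbon-oxygen triple bond and the opened ring should repay much but not all of the two broken bonds. The balance was expected to leave the products above the reactant in electronic energy.

A barrier means nothing until its kind and its zero are named. Unless something else is named, an energy here is an electronic energy at ωB97M-V/def2-TZVP on geometries from B3LYP-D3(BJ)/def2-SVP in the gas phase, and a barrier is counted from the reactant at its lowest located minimum. How high, then, is the saddle point? The calculation finds a barrier of 37.2 kcal/mol in electronic energy above the reactant at its lowest located minimum at ωB97M-V/def2-TZVP//B3LYP-D3(BJ)/def2-SVP in the gas phase. The blind forecast of 33.0 kcal/mol for the barrier in electronic energy above the reactant at its lowest located minimum at ωB97M-V/def2-TZVP//B3LYP-D3(BJ)/def2-SVP in the gas phase lies 4.2 kcal/mol under the calculated value.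

What changes once vibrations are counted? The first correction brings a barrier of 33.9 kcal/mol in electronic energy with zero-point energy above the reactant at its lowest located minimum at ωB97M-V/def2-TZVP//B3LYP-D3(BJ)/def2-SVP in the gas phase. The next one brings a barrier of 34.6 kcal/mol in enthalpy above the reactant at its lowest located minimum at ωB97M-V/def2-TZVP//B3LYP-D3(BJ)/def2-SVP in the gas phase. Then comes a barrier of 32.5 kcal/mol in free energy (harmonic, 1 atm) above the reactant at its lowest located minimum at ωB97M-V/def2-TZVP//B3LYP-D3(BJ)/def2-SVP in the gas phase. What of the softest vibrations? The treatment of low modes after Grimme gives each vibration an entropy between that of a harmonic oscillator and that of a free rotor, the softer the vibration the closer to the rotor, while zero-point energy and enthalpy stay harmonic. That treatment gives a barrier of 33.0 kcal/mol in free energy (low modes after Grimme, 1 atm) above the reactant at its lowest located minimum at ωB97M-V/def2-TZVP//B3LYP-D3(BJ)/def2-SVP in the gas phase. And the standard state? The harmonic treatment there comes to a barrier of 32.5 kcal/mol in free energy (harmonic, 1 M) above the reactant at its lowest located minimum at ωB97M-V/def2-TZVP//B3LYP-D3(BJ)/def2-SVP in the gas phase. The Grimme treatment comes to a barrier of 33.0 kcal/mol in free energy (low modes after Grimme, 1 M) above the reactant at its lowest located minimum at ωB97M-V/def2-TZVP//B3LYP-D3(BJ)/def2-SVP in the gas phase.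

One question remains: from where is the climb counted? The minimum at the reactant end of the path is a starting point of its own, and from it the calculation has a barrier of 37.2 kcal/mol in electronic energy above the minimum at the reactant end of the path at ωB97M-V/def2-TZVP//B3LYP-D3(BJ)/def2-SVP in the gas phase.

Where does the step lead? The path ends with a reaction energy of 22.6 kcal/mol in electronic energy between the minima at the two ends of the path at ωB97M-V/def2-TZVP//B3LYP-D3(BJ)/def2-SVP in the gas phase. The separated molecules show a reaction energy of 24.9 kcal/mol in electronic energy between the separate, relaxed molecules of the two sides at ωB97M-V/def2-TZVP//B3LYP-D3(BJ)/def2-SVP in the gas phase. The geometry calculation gives a reaction energy of 31.7 kcal/mol in electronic energy between the minima at the two ends of the path at B3LYP-D3(BJ)/def2-SVP in the gas phase. The blind forecast of 8.0 kcal/mol for the reaction energy in electronic energy between the separate, relaxed molecules of the two sides at ωB97M-V/def2-TZVP//B3LYP-D3(BJ)/def2-SVP in the gas phase lies 16.9 kcal/mol under the calculated value.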